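`C[C:5](C)=[CH2:2].C[NH:3][N:9]=[C:7]=N`

Let's start at the board, with what the drawing gives you. On the alkene, C5 carries two methyl groups and C2 is a bare methylene end. On the other partner, N3 carries a methyl group and the hydrogen H3, and N3 is bonded to N9. N9 is double-bonded to C7, the middle carbon of a cumulene, and C7 ends in a terminal nitrogen that carries a hydrogen of its own.

Here is the step as drawn: `C[C:5](C)=[CH2:2].C[NH:3][N:9]=[C:7]=N>>[H]/N=[C:7](\[N:9]=[N:3]/C)[C:5](C)(C)[CH3:2]`.

What changes? Compare the two sides and you can list it. C2-H3 forms, C5-C7 forms and N3-H3 breaks. N9-N3 rises to a double bond, C7-N9 drops to a single bond and C5-C2 drops to a single bond. Walk round the reacting atoms, H3, N3, N9, C7, C5, C2, and you have a ring of six atoms at the transition state. On the right-hand side C2 is a methyl group on C5, and an azo unit stands on C7.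

What should you expect from the structures alone? The forecaster expected the hydrogen transfer to run ahead of C5-C7. It reasoned that H3 landing on C2 would build a carbocation-like centre at C5. It thought the methyl groups there would stabilise that charge. The negative charge should spread over the nitrogen framework. C5-C7 would then wait until the charge separation made it favourable. The forecaster pictured the path as two stages through one transition state. It expected a central transition state overall. The forecaster argued that an alkene pi bond and a nitrogen-hydrogen bond would both have to be broken. It expected the cumulene and the tertiary centre to help somewhat, and it guessed the height of the barrier on that reckoning.

Now to the calculation. Before any energy, settle the terms: barriers are counted from the complex of the two partners; unless something else is named they are given in electronic energy, in the gas phase, at B3LYP-D3(BJ)/def2-SVP. By bond order is meant the Wiberg bond order in the IAO basis, by charge the IAO charge.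

Three bonds are the ones to keep your eye on: C2-H3, C5-C7 and N3-H3. Where do they stand at the first point we read? At 1% of the stretch of the path in which the bonds change the electronic energy at B3LYP-D3(BJ)/def2-SVP in the gas phase is 15.8 kcal/mol above the complex of the two partners, with C2-H3 at 1.93 Å (bond order 0.05), C5-C7 at 2.59 Å (0.04), N3-H3 at 1.02 Å (0.84).

Now go up to the top of the climb. Where on the stretch does that saddle point lie? The transition state lies at 38% of the stretch of the path in which the bonds change. How high is it? The calculation gives a 36.5 kcal/mol barrier in electronic energy above the complex of the two partners at B3LYP-D3(BJ)/def2-SVP in the gas phase. Beside it stands a 43.3 kcal/mol barrier in electronic energy above the complex of the two partners at ωB97M-V/def2-TZVP//B3LYP-D3(BJ)/def2-SVP in the gas phase. The blind forecast of 32.0 kcal/mol for the barrier in electronic energy above the complex of the two partners at B3LYP-D3(BJ)/def2-SVP in the gas phase came out 4.5 kcal/mol too low.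

And where does that put the saddle point overall? The blind forecast that the transition state would be central holds: judged by how far the bond changes have come, the transition state is central. What about the two new bonds at that point? C2-H3 is further along than C5-C7 at the transition state.

Do the bonds change together or one after the other? For that, mark where each bond stands in its own change. C2-H3 reaches half of its change at 37% of the stretch of the path in which the bonds change, and N3-H3 reaches half of its change at 36% of that stretch. For the carbon-carbon bond, C5-C7 reaches half of its change at 55% of that stretch. The sequence of the two forming bonds: the blind forecast that C2-H3 would change before C5-C7 along the path has the numbers leaning in its favour: they put C2-H3 ahead, though not by enough on every measure for a firm call. The forecast that the path would run in two stages does not hold: along the path the bonds change in one stage.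

Go on past the saddle point and read the same three bonds once more. At 74% of the stretch of the path in which the bonds change the electronic energy at B3LYP-D3(BJ)/def2-SVP in the gas phase is 20.8 kcal/mol above the complex of the two partners, with C2-H3 at 1.10 Å (bond order 0.88), C5-C7 at 1.94 Å (0.67), N3-H3 at 1.81 Å (0.07). At 74% of that stretch the path is not yet at its end: the energy there lies 33.8 kcal/mol above the minimum at the product end of the path. The step has a reaction energy in electronic energy between the minima at the two ends of the path at B3LYP-D3(BJ)/def2-SVP in the gas phase that comes to -13.0 kcal/mol.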